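Question: how high is the barrier of the step `C[C:6]1(C)[O:2][CH:5]=[C:1]1c1ncco1>>C[C:6](C)=[C:1](c1ncco1)[CH:5]=[O:2]`, and how far does that number differ from one level of theory to another?

Answer: the one bond that has to break is O2-C6, and no new pair of atoms has to be joined. In the same step, O2-C5 rises to a double bond. C1-C6 rises to a double bond as well, and C5-C1 drops to a single bond. As drawn, from left to right, this step is a four-electron ring opening of a 2H-oxete.

The reactant holds a four-membered ring of O2, C5, C1 and C6. C6 carries two methyl groups, C5 carries one hydrogen, and C1 carries the oxazole ring. In the product that four-membered ring is gone: O2 and C5 make up an aldehyde group on C1, and C6 is the dimethyl-substituted end of a carbon-carbon double bond to C1. The oxazole ring stands on C1 on both sides of the arrow, drawn alike.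

The saddle point and the minima on both sides were optimised at B3LYP-D3(BJ)/def2-SVP. Three further levels are single points on those geometries. That leaves several questions open. How high is the saddle point at the geometry's own level? What barrier does each single point give? What reaction energy belongs to each level? And how far does each single-point barrier stand from the value at the geometry's own level?

Unless something else is named, an energy here is an electronic energy at B3LYP-D3(BJ)/def2-SVP in the gas phase and a barrier is counted from the reactant at its lowest located minimum. For the geometry's own level, the calculation arrives at a barrier of 22.4 kcal/mol at B3LYP-D3(BJ)/def2-SVP in the gas phase, in electronic energy, above the reactant at its lowest located minimum. The first single point brings a barrier of 23.0 kcal/mol at B3LYP/6-31G(d)//B3LYP-D3(BJ)/def2-SVP in the gas phase, in electronic energy, above the reactant at its lowest located minimum. The second yields a barrier of 25.2 kcal/mol at PBE0-D3(BJ)/def2-TZVP//B3LYP-D3(BJ)/def2-SVP in the gas phase, in electronic energy, above the reactant at its lowest located minimum. The third comes out with a barrier of 28.7 kcal/mol at M06-2X/def2-TZVP//B3LYP-D3(BJ)/def2-SVP in the gas phase, in electronic energy, above the reactant at its lowest located minimum.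

Now the other end of the path, taken in the same sequence. The geometry's own level gives a reaction energy of -19.2 kcal/mol at B3LYP-D3(BJ)/def2-SVP in the gas phase, in electronic energy, between the reactant and the product, each at its lowest located minimum. The first single point has a reaction energy of -18.2 kcal/mol at B3LYP/6-31G(d)//B3LYP-D3(BJ)/def2-SVP in the gas phase, in electronic energy, between the reactant and the product, each at its lowest located minimum. The second brings a reaction energy of -14.2 kcal/mol at PBE0-D3(BJ)/def2-TZVP//B3LYP-D3(BJ)/def2-SVP in the gas phase, in electronic energy, between the reactant and the product, each at its lowest located minimum. The third yields a reaction energy of -15.7 kcal/mol at M06-2X/def2-TZVP//B3LYP-D3(BJ)/def2-SVP in the gas phase, in electronic energy, between the reactant and the product, each at its lowest located minimum.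

That leaves the barriers, each single point set against the geometry's own level. For the first single point, from B3LYP-D3(BJ)/def2-SVP to B3LYP/6-31G(d)//B3LYP-D3(BJ)/def2-SVP the barrier, counted from the reactant at its lowest located minimum, moves by 0.6 kcal/mol: the two values count as about the same; both barriers are in electronic energy in the gas phase. For the second, from B3LYP-D3(BJ)/def2-SVP to PBE0-D3(BJ)/def2-TZVP//B3LYP-D3(BJ)/def2-SVP the barrier, counted from the reactant at its lowest located minimum, rises by 2.8 kcal/mol; both barriers are in electronic energy in the gas phase. For the third, from B3LYP-D3(BJ)/def2-SVP to M06-2X/def2-TZVP//B3LYP-D3(BJ)/def2-SVP the barrier, counted from the reactant at its lowest located minimum, rises by 6.3 kcal/mol; both barriers are in electronic energy in the gas phase.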